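The bonds to be made and broken are named by the labels of `Fc1cc(F)cc(/[CH:9]=[CH:6]\[CH2:8][O:3][C:4](C(F)(F)F)=[NH:2])c1>>Fc1cc(F)cc([C@@H:9]([NH:2][C:4](C(F)(F)F)=[O:3])[CH:6]=[CH2:8])c1`: N2-C9 forms and O3-C8 breaks. Reading the two structures further, C4-O3 rises to a double bond and N2-C4 drops to a single bond. In the allyl part of the chain, C8-C6 rises to a double bond and C6-C9 drops to a single bond. C4 carries the trifluoromethyl group on both sides of the arrow. In the product, C9 carries a hydrogen, the aryl ring with its two fluorine atoms, N2 and C6.

The step drawn here, read from left to right, is a [3,3]-sigmatropic rearrangement of an allylic imidate to an amide (the Overman type).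

How high does the saddle point of this step stand above the reactant? Which number deserves the name of the barrier, given that one saddle point can be quoted in several kinds of energy? Does the value hold when the zero-point energy enters, and how far does it move on the way to a free energy? And where does the step end, counted from its start?

A convention comes first: the level is ωB97M-V/def2-TZVP//B3LYP-D3(BJ)/def2-SVP in the gas phase and the energies are given in electronic energy, unless something else is named; a barrier is counted from the reactant at its lowest located minimum. On that footing the saddle point stands at a 39.5 kcal/mol barrier in electronic energy above the reactant at its lowest located minimum at ωB97M-V/def2-TZVP//B3LYP-D3(BJ)/def2-SVP in the gas phase. This is the first rung of a ladder of quantities, all of which belong to one and the same saddle point.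

The next rung brings in the zero-point energy, and the calculation arrives at a 37.8 kcal/mol barrier in electronic energy with zero-point energy above the reactant at its lowest located minimum at ωB97M-V/def2-TZVP//B3LYP-D3(BJ)/def2-SVP in the gas phase. For this move, going from electronic energy to electronic energy with zero-point energy at B3LYP-D3(BJ)/def2-SVP in the gas phase lowers the barrier, counted from the reactant at its lowest located minimum, by 1.7 kcal/mol. Enthalpy is the following rung, with a 37.5 kcal/mol barrier in enthalpy above the reactant at its lowest located minimum at ωB97M-V/def2-TZVP//B3LYP-D3(BJ)/def2-SVP in the gas phase. For this kind too, going from electronic energy to enthalpy at B3LYP-D3(BJ)/def2-SVP in the gas phase lowers the barrier, counted from the reactant at its lowest located minimum, by 2.0 kcal/mol.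

The rung after that is the quantity that transition-state theory places in the exponent of a rate constant. The saddle point here has a 38.9 kcal/mol barrier in free energy (harmonic, 1 atm) above the reactant at its lowest located minimum at ωB97M-V/def2-TZVP//B3LYP-D3(BJ)/def2-SVP in the gas phase. In this step, going from electronic energy to free energy (harmonic, 1 atm) at B3LYP-D3(BJ)/def2-SVP in the gas phase moves the barrier, counted from the reactant at its lowest located minimum, by 0.6 kcal/mol, which counts as about the same.

Two choices remain on this rung: the treatment of low modes and the standard state. Low modes treated after Grimme yield a 38.4 kcal/mol barrier in free energy (low modes after Grimme, 1 atm) above the reactant at its lowest located minimum at ωB97M-V/def2-TZVP//B3LYP-D3(BJ)/def2-SVP in the gas phase. With the other standard state, the harmonic treatment comes to a 38.9 kcal/mol barrier in free energy (harmonic, 1 M) above the reactant at its lowest located minimum at ωB97M-V/def2-TZVP//B3LYP-D3(BJ)/def2-SVP in the gas phase, and the Grimme treatment to a 38.4 kcal/mol barrier in free energy (low modes after Grimme, 1 M) above the reactant at its lowest located minimum at ωB97M-V/def2-TZVP//B3LYP-D3(BJ)/def2-SVP in the gas phase. For the step at hand, going from electronic energy to free energy (harmonic, 1 M) at B3LYP-D3(BJ)/def2-SVP in the gas phase moves the barrier, counted from the reactant at its lowest located minimum, by 0.6 kcal/mol, which counts as about the same.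

The step ends in a reaction energy of -24.3 kcal/mol in electronic energy between the minima at the two ends of the path at ωB97M-V/def2-TZVP//B3LYP-D3(BJ)/def2-SVP in the gas phase. The same step shows a reaction energy of -25.5 kcal/mol in electronic energy between the minima at the two ends of the path at B3LYP-D3(BJ)/def2-SVP in the gas phase. This step's numbers are for its chair transition state.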